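`Clc1c(F)ccc(Cl)c1[C@H](C)Oc1c[c:1]c(N(C[CH:8]=[CH2:6])C(=O)CC(O)=O)c(C2CC2)n1`

We begin with the bonds C6-C1 and C6-C8, and here is the step on the board: `Clc1c(F)ccc(Cl)c1[C@H](C)Oc1c[c:1]c(N(C[CH:8]=[CH2:6])C(=O)CC(O)=O)c(C2CC2)n1>>c1[c:1]2c(c(nc1O[C@@H](C)c1c(Cl)c(F)ccc1Cl)C1CC1)N(C[CH:8][CH2:6]2)C(CC(O)=O)=O`. C6-C1 forms as the new bond, and C6-C8 turns into a single bond. No bond is drawn as breaking. In the reactant, C1 is the radical carbon of the pyridine ring, and C6 is the methylene end of the allyl group. In the product, C8 bears the radical.

In kind, the step is a closure of a six-membered ring by an aryl radical onto an allyl group.

What sits around these atoms? The allyl group hangs on a nitrogen that also carries an acyl chain ending in a carboxylic acid. That nitrogen stands on a ring carbon next to C1. The neighbouring ring position on the other side of that carbon bears the cyclopropyl group. On the opposite side of C1 we find a ring carbon with one hydrogen, and beyond it the ring carbon carrying the ether oxygen.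

The drawn double bond comes with C6-C8 measuring 1.32 Å at the path's reactant end. How far apart are C6 and C1 at the saddle, and how long is C6-C8 there? The computed structure shows a C6-C1 distance of 2.34 Å in the transition state, alongside C6-C8 measuring 1.35 Å in the transition structure. The product carries C6-C1 measuring 1.51 Å in the path's last minimum, alongside C6-C8 measuring 1.49 Å at the product end.

Now we turn to the energies: the zero is the starting minimum, with gas-phase free energy (Grimme's treatment of low modes, at 298 K and 1 atm). A neural network potential named OrbMol v2 produced geometries and energies.

How high is the climb to that saddle point? The calculation arrives at a barrier of 4.2 kcal/mol. And where does the step finish? The ring closure comes with a reaction energy that comes to -38.3 kcal/mol from the first minimum to the last. One starting conformer lies behind the barrier. The potential mimics ωB97M-V in def2-TZVPD.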